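Let us begin with what the forecaster could see, and what not. It had the two drawn structures, the list of bonds that change, the level and the medium. It had no energy, no length, no bond order from any calculation.

We put the molecules on the board: partner A is `O=C1C=CC(=O)[C:7](Cl)=[CH:3]1`, which bears C3 and C7, and partner B is `[O:8]=[C:9]([O:10][OH:5])C(F)(F)F`, which bears H5, O5, O8, C9 and O10. As drawn, partner A is a six-membered ring with two carbonyl groups and two carbon-carbon double bonds, and the chlorine stands on C7. Partner B ends in a hydroperoxy group, with H5 on O5 and O5 on O10. The whole event is `O=C1C=CC(=O)[CH:3]=[C:7]1Cl.FC(F)(F)[C:9](=[O:8])[O:10][OH:5]>>O=C1C=CC(=O)[C@H:3]2[C@:7]1(Cl)[O:5]2.FC(F)(F)[C:9]([OH:8])=[O:10]`. Reading the labels, C7-O5 forms and C3-O5 forms, which closes a three-membered ring. O5-O10 breaks. The proton changes owner, so O5-H5 breaks and H5-O8 forms.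

Now the forecast. The forecaster reasoned that both alkene carbons are conjugated to carbonyl groups, so that the double bond would be electron-poor. It reasoned that the peracid oxygen acts as an electrophile, so such an alkene should raise the barrier above that of a simple alkene. It thought the trifluoromethyl group would make the peracid a better oxygen donor, and that this should pull the barrier down again. Balancing the two, the forecaster expected a barrier somewhat above that of a plain alkene with a plain peracid. On geometry, the forecaster thought the chlorine at C7 would keep O5 farther from C7 than from C3, so the contact at C7 should be long. The forecaster expected the proton transfer to be at an early stage at the saddle point, with H5 still some way from O8. Finally, it reasoned that an electron-poor alkene would need the oxygen transfer to go further before bonding is felt, so the transition state should lie near the midpoint of the path.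

We turn to the optimised saddle point, and we start at the chlorine-bearing carbon, where the structure has a C7-O5 distance of 2.20 Å at the transition state. The forecast of 2.15 Å for C7-O5 is 0.05 Å shorter than the calculated value and counts as a hit. At the other carbon we read that C3-O5 at the transition state, 1.90 Å, is shorter than C7-O5, 2.20 Å. The peroxide bond goes from an O5-O10 distance of 1.43 Å at the reactant end of the path to an O5-O10 distance of 1.87 Å at the transition state. Next the proton, for which H5-O8 at the transition state, 1.63 Å, is longer than O5-H5, 1.02 Å. On that contact to O8, the blind forecast of 1.45 Å for H5-O8 at the transition state is 0.18 Å shorter than the calculated value.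

For the climb we need a convention: what follows is electronic energy at B3LYP-D3(BJ)/def2-TZVP on geometries from B3LYP-D3(BJ)/def2-SVP in the gas phase wherever nothing else is named, with each barrier counted from the separated molecules. We can split the climb between the two molecules, and the 2.7 kcal/mol of electronic energy to distort partner A, the 29.4 kcal/mol of electronic energy to distort partner B and the electronic interaction energy of -18.8 kcal/mol between them add up to the barrier of 13.3 kcal/mol in electronic energy above the separated molecules at B3LYP-D3(BJ)/def2-SVP in the gas phase. With other functionals on the same structures, keeping the structures of the saddle point and of the minima on both sides as B3LYP-D3(BJ)/def2-SVP gave them, the barrier in electronic energy above the separated molecules in the gas phase is 13.3 kcal/mol at B3LYP-D3(BJ)/def2-SVP, 27.4 kcal/mol at M06-2X/6-311+G(d,p), 19.6 kcal/mol at PBE0-D3(BJ)/def2-TZVP, 24.1 kcal/mol at ωB97X-D/def2-SVP and 16.0 kcal/mol at B3LYP-D3(BJ)/def2-TZVP. As to the height, the blind forecast of 19.0 kcal/mol for the barrier in electronic energy above the separated molecules at B3LYP-D3(BJ)/def2-TZVP//B3LYP-D3(BJ)/def2-SVP in the gas phase lies 3.0 kcal/mol over the calculated value.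

What remains is where on the path the saddle point sits. A word on the units: bond orders are Wiberg bond orders in the IAO basis and charges are IAO charges, at B3LYP-D3(BJ)/def2-SVP. Bond by bond, O5-O10 has covered 52% of the way to its product bond order at the transition state, and C3-O5 has covered 46% of the way to its product bond order. At the chlorine-bearing carbon, C7-O5 has covered 24% of the way to its product bond order. For the proton pair, H5-O8 has covered 14% of the way to its product bond order, while O5-H5 has covered 12% of the way to its product bond order. Over the whole set, the several forming and breaking bonds have made 30% of their change in bond order on average. The blind forecast that the transition state would be central does not hold: the transition state is early.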